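`Cl[c:3]1o[cH:6][cH:2][cH:7]1.O=C1C=C(F)C(=O)[CH:5]=[CH:9]1`

The bonds change in a ring of six atoms at the saddle point: C3, C7, C2 and C6 from the furan, C5 and C9 from the quinone. The furan is `Cl[c:3]1o[cH:6][cH:2][cH:7]1`, with chlorine on C3 and the ring oxygen between C3 and C6. The quinone is `O=C1C=C(F)C(=O)[CH:5]=[CH:9]1`; its fluorine stands on the other double bond of the ring, which takes no part here. The whole step reads `Cl[c:3]1o[cH:6][cH:2][cH:7]1.O=C1C=C(F)C(=O)[CH:5]=[CH:9]1>>O=C1C=C(F)C(=O)[C@@H:5]2[C@H:6]3O[C@:3](Cl)([CH:7]=[CH:2]3)[C@H:9]12`.

From the drawn structures the bookkeeping is quick. C3-C9 forms and C6-C5 forms, two new bonds that tie the two molecules into `O=C1C(F)=CC(=O)[C@@H:9]2[C@H:5]1[C@@H:6]1[CH:2]=[CH:7][C@@:3]2(Cl)O1`. C7-C2 rises to a double bond. C3-C7 drops to a single bond, C2-C6 drops to a single bond, and C9-C5 drops to a single bond. The oxygen ends up as a bridge between C3 and C6, and chlorine stays on C3, now a carbon with four single bonds. The saddle point that was located is the endo one.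

What I want to know as someone planning this addition: how high is the barrier, what does the reaction give back, and how far does each answer depend on the level that is quoted? All structures, the saddle point and the minima on both sides, were optimised at B3LYP-D3(BJ)/def2-SVP; every other level is a single point on those structures. A word on conventions: unless something else is named, an energy here is an electronic energy at B3LYP-D3(BJ)/def2-SVP in the gas phase, and a barrier is counted from the separated molecules.

At the level of the geometries the step has a barrier in electronic energy above the separated molecules at B3LYP-D3(BJ)/def2-SVP in the gas phase that comes to 11.4 kcal/mol. Across the step it shows a reaction energy in electronic energy between the separate, relaxed molecules of the two sides at B3LYP-D3(BJ)/def2-SVP in the gas phase that comes to -8.6 kcal/mol.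

What comes out with the same name minus its correction term? There the calculation gives a barrier in electronic energy above the separated molecules at B3LYP/def2-SVP//B3LYP-D3(BJ)/def2-SVP in the gas phase that comes to 22.6 kcal/mol. Set against the starting level, in electronic energy in the gas phase, the change from B3LYP-D3(BJ)/def2-SVP to B3LYP/def2-SVP//B3LYP-D3(BJ)/def2-SVP raises the barrier, counted from the separated molecules, by 11.2 kcal/mol. The product side comes with a reaction energy in electronic energy between the separate, relaxed molecules of the two sides at B3LYP/def2-SVP//B3LYP-D3(BJ)/def2-SVP in the gas phase that comes to 2.2 kcal/mol.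

Next in line is the level with the triple-zeta basis, which yields a barrier in electronic energy above the separated molecules at PBE0-D3(BJ)/def2-TZVP//B3LYP-D3(BJ)/def2-SVP in the gas phase that comes to 10.3 kcal/mol. Here in electronic energy in the gas phase, the change from B3LYP-D3(BJ)/def2-SVP to PBE0-D3(BJ)/def2-TZVP//B3LYP-D3(BJ)/def2-SVP lowers the barrier, counted from the separated molecules, by 1.1 kcal/mol. Its answer for the product is a reaction energy in electronic energy between the separate, relaxed molecules of the two sides at PBE0-D3(BJ)/def2-TZVP//B3LYP-D3(BJ)/def2-SVP in the gas phase that comes to -13.3 kcal/mol.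

The last pair shares one name and differs in basis set. One member returns a barrier in electronic energy above the separated molecules at M06-2X/6-31G(d)//B3LYP-D3(BJ)/def2-SVP in the gas phase that comes to 11.1 kcal/mol. For it, in electronic energy in the gas phase, the change from B3LYP-D3(BJ)/def2-SVP to M06-2X/6-31G(d)//B3LYP-D3(BJ)/def2-SVP moves the barrier, counted from the separated molecules, by 0.3 kcal/mol, which counts as about the same. It comes with a reaction energy in electronic energy between the separate, relaxed molecules of the two sides at M06-2X/6-31G(d)//B3LYP-D3(BJ)/def2-SVP in the gas phase that comes to -14.7 kcal/mol.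

The other member has a barrier in electronic energy above the separated molecules at M06-2X/6-311+G(d,p)//B3LYP-D3(BJ)/def2-SVP in the gas phase that comes to 11.2 kcal/mol. Alongside stands a reaction energy in electronic energy between the separate, relaxed molecules of the two sides at M06-2X/6-311+G(d,p)//B3LYP-D3(BJ)/def2-SVP in the gas phase that comes to -13.6 kcal/mol. As for the difference from the level of the geometries, in electronic energy in the gas phase, the change from B3LYP-D3(BJ)/def2-SVP to M06-2X/6-311+G(d,p)//B3LYP-D3(BJ)/def2-SVP moves the barrier, counted from the separated molecules, by 0.2 kcal/mol, which counts as about the same.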